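`O=[N+]([O-])c1cccc(/[CH:8]=[CH:2]/[CH2:5][N:4]=[N+:7]=[N-:6])c1>>O=[N+]([O-])c1cccc([C@H:8]([N:6]=[N+:7]=[N-:4])[CH:2]=[CH2:5])c1`

`Cl/[CH:8]=[CH:2]/[CH2:5][N:4]=[N+:7]=[N-:6]>>Cl[C@H:8]([N:6]=[N+:7]=[N-:4])[CH:2]=[CH2:5]`

The pair shown is made of two reactions of a single class: from left to right as drawn, a [3,3]-sigmatropic shift of an allylic azide (Winstein rearrangement) each time.

The single change between the two reactions is the group on C8: in the 3-nitrophenyl member a 3-nitrophenyl ring bonded to C8 through a ring carbon, in the chloro member a chlorine atom bonded to C8 directly. On the left-hand side of each reaction stands a three-carbon chain of C5, C2 and C8, with the double bond between C2 and C8; C5 is a methylene carbon bonded to N4 of the azide group, whose free end is N6. On the right-hand side the double bond lies between C2 and C5, C5 is a terminal methylene end, and the azide group is bonded to C8 through N6, with N4 as its free end. In both members the N6-C8 bond is new and the N4-C5 bond is lost. C2-C8 drops to a single bond, and C5-C2 rises to a double bond. The changed group stands on C8 on both sides, an atom whose bonds change. On the left-hand side C8 is an alkene carbon bearing that group and one hydrogen, at the opposite end of the chain from C5; on the right-hand side C8 is a saturated stereocentre bearing that group, one hydrogen, N6 and C2. The nitro group of the 3-nitrophenyl member sits on the ring, away from every atom whose bonds change.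

A reaction energy is, for both members, the difference between the reactant and the product, each at its lowest located minimum, left-hand side subtracted from right-hand side; the same structures, those optimised at B3LYP-D3(BJ)/def2-SVP, are used at both levels; gas phase and electronic energy are common to the four reaction energies; which member has the lower, that is the more negative, reaction energy is said only for differences above 1.0 kcal/mol. For the reaction energy at B3LYP/def2-SVP the calculation returns 5.3 kcal/mol for the 3-nitrophenyl member and 0.0 kcal/mol for the chloro member; the chloro member's reaction energy is the lower of the two, by 5.3 kcal/mol. The reaction energies at B3LYP-D3(BJ)/def2-SVP are 4.2 kcal/mol (the 3-nitrophenyl member) and -0.6 kcal/mol (the chloro member); the two differ by 4.8 kcal/mol, with the chloro member the lower. The difference, the chloro member's reaction energy less the 3-nitrophenyl member's, is itself a reaction energy: that of a formal exchange, the chloro member's reaction run forwards and the 3-nitrophenyl member's run backwards. Between B3LYP/def2-SVP and B3LYP-D3(BJ)/def2-SVP the shifts in reaction energy are -1.1 kcal/mol for the 3-nitrophenyl member, -0.6 kcal/mol for the chloro member; the difference was -5.3 kcal/mol and becomes -4.8 kcal/mol: a change of 0.5 kcal/mol. The count for this class covers 106 pairs built from 82 reactions: a reaction energy shifts by 0.6 kcal/mol in the median, a difference by 0.4 kcal/mol (sizes only); eight in ten differences change by 0.9 kcal/mol at most; for the 81 pairs that can be ranked at B3LYP/def2-SVP, the ranking at B3LYP-D3(BJ)/def2-SVP is the same in 77, reversed in 1 and too close to call in 3; this pair is part of that count. For one more pair from the class, take the difference as it stands at B3LYP/def2-SVP and use that value at B3LYP-D3(BJ)/def2-SVP: eight pairs out of ten stay within 0.9 kcal/mol; the lower member stays the lower in 77 of 81 pairs that can be ranked; one reaction energy alone shifts by 0.6 kcal/mol in the median, more than the 0.4 kcal/mol of a difference but short of double; what is measured is the change of level, not the error of either level. Carried over unchanged, this pair's difference would be off by 0.5 kcal/mol, within the 0.9 kcal/mol allowed; and the chloro member keeps the lower reaction energy from B3LYP/def2-SVP to B3LYP-D3(BJ)/def2-SVP.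

How often such an estimate holds was counted on some computed cases of the class; for further cases it may hold less often.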